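`C[S@@:1](=[O:7])[CH2:4][CH2:8]CC#N>>C[S:1][OH:7].N#CC[CH:8]=[CH2:4]`

`C[S@@:1](=[O:7])[CH2:4][CH2:8]C=O>>C[S:1][OH:7].O=C[CH:8]=[CH2:4]`

Each of the two reactions drawn here, read from left to right, is a sulfoxide syn elimination.

The single change between the two structures lies on C8: the cyanomethyl member carries a cyanomethyl group there, the formyl member a formyl group. In the cyanomethyl member a methylene carbon stands between C8 and the cyano group; in the formyl member the carbonyl carbon is bonded directly to C8. Each reactant is a sulfoxide whose sulfur S1 bears O7, a methyl group and the methylene carbon C4. C4 is bonded to C8, which carries H8, a second hydrogen and the varied group. In both reactions H8-O7 forms, H8-C8 breaks and C4-S1 breaks, C8-C4 rises to a double bond, and S1-O7 drops to a single bond. The varied group is thus bonded directly to a reacting atom, the carbon that gives up H8. Both reactions yield methanesulfenic acid, with the former H8 on O7. The alkene from the cyanomethyl member is `C=CCC#N`, that from the formyl member `C=CC=O`.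

One set of geometries, from B3LYP-D3(BJ)/def2-SVP, serves both levels; a barrier means, for both members, the height above the reactant at its lowest located minimum; every barrier below is an electronic energy in the gas phase; which barrier is the lower is said only for gaps over 1.0 kcal/mol. The cyanomethyl member comes to a barrier of 22.6 kcal/mol at B3LYP-D3(BJ)/def2-SVP, the formyl member to one of 13.7 kcal/mol; the formyl member's is the lower by 8.9 kcal/mol. At B3LYP-D3(BJ)/def2-TZVP the barrier is 30.2 kcal/mol for the cyanomethyl member and 19.6 kcal/mol for the formyl member; the formyl member's is the lower by 10.6 kcal/mol. The change from B3LYP-D3(BJ)/def2-SVP to B3LYP-D3(BJ)/def2-TZVP moves the cyanomethyl member's barrier by +7.6 kcal/mol and the formyl member's by +5.9 kcal/mol: the gap (the formyl member's barrier less the cyanomethyl member's) goes from -8.9 kcal/mol to -10.6 kcal/mol and so moves by 1.7 kcal/mol. For the 74 pairs counted in this class, which 69 reactions make up, the same change of level moves a barrier by 6.2 kcal/mol in the median and a pair's gap by 0.7 kcal/mol, sizes without sign; eight of ten gaps move by 1.5 kcal/mol or less; 59 of the pairs have a gap that is called at B3LYP-D3(BJ)/def2-SVP: at B3LYP-D3(BJ)/def2-TZVP the order is kept in 54 of these, turned round in none and too close to call in 5; this pair is among those counted. As for a further pair of this class, the gap at B3LYP-D3(BJ)/def2-TZVP is estimated as the gap at B3LYP-D3(BJ)/def2-SVP, plus or minus 1.5 kcal/mol in eight cases of ten; against a gap's 0.7 kcal/mol, a barrier's own median move is 6.2 kcal/mol: twice as much or more; none of these numbers says how accurate either level is. This pair's own move of the gap, 1.7 kcal/mol, lies beyond the 1.5 kcal/mol that covers eight cases of ten; the order of the two holds, with the formyl member the lower at B3LYP-D3(BJ)/def2-SVP as at B3LYP-D3(BJ)/def2-TZVP.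

How often such an estimate holds was counted on some computed cases of the class; for further cases it may hold less often.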